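`C[Si](C)(C)C[C:3]1=[CH:8][C@H:6](C)[O:4]1>>C[Si](C)(C)C[C:3](/[CH:8]=[CH:6]/C)=[O:4]`

`C[C@@H:6]1[CH:8]=[C:3](OC(F)(F)F)[O:4]1>>C/[CH:6]=[CH:8]/[C:3](OC(F)(F)F)=[O:4]`

Each of the two reactions drawn here, read from left to right, is a four-electron ring opening of a 2H-oxete.

The single change between the two structures is the group on C3: the (trimethylsilyl)methyl member carries there a methylene carbon bonded to a silicon with three methyl groups, and the trifluoromethoxy member carries an oxygen bonded to a carbon with three fluorines. Each reactant is a four-membered ring of three carbons and one oxygen, with one carbon-carbon double bond inside the ring. In both members the ring runs C3, C8, C6, O4 and back to C3; the double bond is C3-C8, and C6 bears a methyl group and a hydrogen. O4-C6 breaks, which opens the ring, and no bond forms between atoms that were apart. C3-C8 drops to a single bond, while O4-C3 and C8-C6 each rise to a double bond. The changed group stands on neither end of the breaking bond: its atom C3 is bonded to O4, next to that bond. The products are open chains with C3 as a carbonyl carbon and a trans C8-C6 double bond, an unsaturated ketone from the (trimethylsilyl)methyl member and an unsaturated ester from the trifluoromethoxy member.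

Gaps of 1.0 kcal/mol or less are left uncalled; the two barriers have the same kind of zero: the reactant at its lowest located minimum; one set of geometries, from B3LYP-D3(BJ)/def2-SVP, serves both levels; electronic energy and the gas phase apply to every barrier here.

At M06-2X/def2-TZVP the barrier is 27.7 kcal/mol for the (trimethylsilyl)methyl member and 23.4 kcal/mol for the trifluoromethoxy member: the two lie 4.3 kcal/mol apart, and the trifluoromethoxy member has the lower barrier.

At ωB97M-V/def2-TZVP one finds a barrier of 25.0 kcal/mol for the (trimethylsilyl)methyl member and of 20.5 kcal/mol for the trifluoromethoxy member: the trifluoromethoxy member has the lower barrier, by 4.5 kcal/mol.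

Set against M06-2X/def2-TZVP, ωB97M-V/def2-TZVP moves the (trimethylsilyl)methyl member's barrier by -2.7 kcal/mol and the trifluoromethoxy member's by -2.9 kcal/mol; the gap between the two, counted as the trifluoromethoxy member's barrier less the (trimethylsilyl)methyl member's, changes from -4.3 kcal/mol to -4.5 kcal/mol, by 0.2 kcal/mol.

With 368 pairs of 264 reactions of this class counted, the sizes of the moves have these medians: 2.6 kcal/mol for a barrier, 0.2 kcal/mol for a gap; for eight of ten gaps the move is 0.4 kcal/mol or less; among the 296 pairs with a called gap at M06-2X/def2-TZVP the order is the same at ωB97M-V/def2-TZVP for 288, the other way round for none and too close to call for 8; the count takes in this pair too.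

Turning to a further pair of the class, the gap at ωB97M-V/def2-TZVP is estimated as the gap at M06-2X/def2-TZVP, plus or minus 0.4 kcal/mol in eight cases of ten; the barriers themselves move at least twice as far: 2.6 kcal/mol in the median against 0.2 kcal/mol; these numbers are on the change of level alone, not on how true either level is.

This pair's gap moves by 0.2 kcal/mol, within the allowance of 0.4 kcal/mol; and the order stands: the lower barrier is the trifluoromethoxy member's at M06-2X/def2-TZVP and at ωB97M-V/def2-TZVP.

How often such an estimate holds was counted on some computed cases of the class; for further cases it may hold less often.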